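On seeing `C[N:6]1C[CH:7]=[C:5](O)[C:9]1=[O:8]` beside `C[N:6]1C[CH:7]1[C:5](O)=[C:9]=[O:8]`, the forecaster thought of a shift of the ring nitrogen from one carbon to another. As drawn, N6-C9 breaks and N6-C7 forms, so the five-membered ring gives way to a three-membered ring that carries a hydroxy-substituted ketene on C7.

How costly should that be? The forecaster reasoned that N6 is an amide nitrogen whose lone pair is shared with the carbonyl group at C9. It reasoned that the product gives up this stabilisation, and that it also squeezes the nitrogen into a small ring with poor orbital angles. The cumulated ketene was thought to be a high-energy group even with the hydroxy group on it. The step should therefore cost energy overall, and the barrier was expected to be large.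

Where on the path should the saddle point lie? The forecaster argued that a step costing so much energy should have a late transition state, one that would look like the product.

What lengths would go with that? The forecaster pictured the nitrogen bridging C7 and C9 at once, with neither bond expected to be complete or gone. The new bond to C7 should already be fairly short, somewhat beyond a normal single bond between carbon and nitrogen. The bond to C9 was expected to be appreciably stretched.

Now the optimised geometry. At the saddle point the reacting atoms form a ring of four atoms, N6, C7, C5 and C9, and the vibrational analysis shows a single imaginary frequency of 753i cm-1. The bond that closes starts the comparison: the structure has N6-C7 measuring 1.80 Å at the transition state, against N6-C7 measuring 1.45 Å at the product end of the path. The blind forecast of 1.85 Å for N6-C7 at the transition state is 0.05 Å longer than the calculated value and counts as a hit.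

The amide bond comes next. The calculation starts from N6-C9 measuring 1.36 Å at the reactant end of the path and arrives at N6-C9 measuring 1.65 Å at the transition state. For this distance, the forecast of 2.05 Å for N6-C9 is 0.40 Å longer than the calculated value.

How far have the two bonds come in bond order? A word on the quantities: charges are IAO charges and bond orders are Wiberg bond orders in the IAO basis, at B3LYP-D3(BJ)/def2-SVP. By that measure N6-C7 has covered 58% of the way to its product bond order at the transition state, and N6-C9 has covered 45% of the way to its product bond order. On average the two forming and breaking bonds stand at 51% of their change in bond order. As to the place of the saddle point on the path, the blind forecast that the transition state would be late does not hold: the saddle point is central.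

What remains is the height of the climb. On the convention, what follows is electronic energy at ωB97M-V/def2-TZVP on geometries from B3LYP-D3(BJ)/def2-SVP in the gas phase wherever nothing else is named, with each barrier counted from the minimum at the reactant end of the path. The computed path leads over a barrier of 98.1 kcal/mol in electronic energy above the minimum at the reactant end of the path at ωB97M-V/def2-TZVP//B3LYP-D3(BJ)/def2-SVP in the gas phase. Set against this number, the blind forecast of 52.0 kcal/mol for the barrier in electronic energy above the minimum at the reactant end of the path at ωB97M-V/def2-TZVP//B3LYP-D3(BJ)/def2-SVP in the gas phase lies 46.1 kcal/mol under the calculated value.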